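The bonds to make and to break are named here by the atom labels of the reaction as drawn: `COC(=O)[C:1](F)=[CH2:9].FC(F)(F)[C:2](=[O:10])[O:4][OH:5]>>COC(=O)[C@@:1]1(F)[CH2:9][O:5]1.FC(F)(F)[C:2]([OH:10])=[O:4]`. As drawn, from left to right, this step is an epoxidation of an alkene by a peracid (the Prilezhaev reaction). Three bonds have to form: C9-O5, C1-O5 and H5-O10. Two have to break: O5-H5 and O5-O4. The alkene `[CH2:9]=[C:1](F)C(=O)OC` is the partner that takes up oxygen. Its double bond runs between C1 and C9. C9 is a bare methylene end with two hydrogens on it. C1 carries a fluorine and the carbonyl carbon of a methyl ester group, and it has no hydrogen. The peracid `[O:10]=[C:2]([O:4][OH:5])C(F)(F)F` is trifluoroperacetic acid. Its chain runs from the trifluoromethyl group to the carbonyl carbon C2, which holds O10 as a double-bonded oxygen and O4 as a single-bonded one. O4 is joined to O5, and O5 bears the hydrogen H5. O5 is the oxygen that leaves the peracid, and it ends up joined to both C1 and C9. H5 passes from O5 to O10 within the same molecule. C9-C1 drops to a single bond. On the acid side, C2-O10 drops to a single bond and O4-C2 rises to a double bond. The trifluoromethyl group on C2 and the ester group on C1 stay unchanged as drawn. New in `COC(=O)[C@@:1]1(F)[CH2:9][O:5]1` is a three-membered ring of C1, C9 and O5, with C1 drawn in one configuration and bearing the fluorine and the ester group, and C9 bearing its two hydrogens. The other product, `[O:4]=[C:2]([OH:10])C(F)(F)F`, is trifluoroacetic acid, with the former H5 on O10 and O4 as its carbonyl oxygen. Geometries from B3LYP-D3(BJ)/def2-SVP; on them electronic energies in the gas phase, barriers from the separated molecules. From M06-2X/def2-TZVP to ωB97M-V/def2-TZVP this step's barrier goes from 26.0 kcal/mol to 22.1 kcal/mol: by -3.9 kcal/mol. The 149 steps of its class computed alike show -3.9 kcal/mol in the median for that change, eight of ten between -4.4 kcal/mol and -3.1 kcal/mol: this step lies inside that span. In eight of ten or more of these steps the class's median, added to the barrier at M06-2X/def2-TZVP, gave the barrier at ωB97M-V/def2-TZVP to within 0.8 kcal/mol: on a next step of the class computed alike allow for that much. Tried on this step: 22.1 kcal/mol expected, 22.1 kcal/mol found at ωB97M-V/def2-TZVP: off by 0.0 kcal/mol, inside the allowance.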